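Let us put on the board what the forecaster could see, and what not. It had the two drawn structures, the list of bonds that change, the level and the medium; it had no number from the calculation. The reactant is `C=[C:1]=[C:2](C)[N:7](C)[C:6](N)=O` and the product is `C=[C:1]([C:6](N)=O)/[C:2](C)=[N:7]/C`.

We read the drawings ourselves. In the reactant C6 is the carbonyl carbon that carries the amino group, and it is bonded to N7. N7 also carries a methyl group and is bonded to C2. C2 carries a methyl group as well and is doubly bonded to C1, the middle carbon of the allene. In the product C6 stands on C1. Between the two drawings C6-C1 forms and C6-N7 breaks. C2-N7 rises to a double bond, and C2-C1 drops to a single bond. The reacting atoms C6, N7, C2 and C1 make a ring of four at the saddle point.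

Now the forecast. The forecaster reasoned that the lone pair on N7 would make C1 the nucleophilic site, so that attack on C6 should be well set up. It thought that a four-membered acyl shift would cost something, and it expected the carbonyl oxygen to help the migrating carbon and keep the barrier moderate. For the geometry, the forecaster pictured C6 held partly by both N7 and C1. It expected the amide bond to be clearly stretched and the new carbon-carbon contact to be somewhat longer than a single bond. The forecaster judged that the product should lie below the reactant, and it guessed a central transition state.

Then the calculation, geometry before energy. The saddle point shows lengths of 2.06 Å for C6-C1 and 1.57 Å for C6-N7 at the transition state. A word on the bookkeeping of bonds: charges are IAO charges and bond orders are Wiberg bond orders in the IAO basis, at B3LYP-D3(BJ)/def2-SVP on the data set's geometries. The calculation gives a C6-C1 bond order of 0.38 at the transition state and a C6-N7 bond order of 0.75. On how far each has come: C6-C1 has made 40% of its change in bond order, and C6-N7 has made 28% of its change in bond order. For the pair, the two forming and breaking bonds have made 34% of their change in bond order on average. The two bonds of the backbone show a C2-N7 bond order of 1.45 and a C2-C1 bond order of 1.32. The charges come out as C6 with a charge of 0.47 e, N7 with a charge of -0.12 e and C1 with a charge of -0.20 e.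

Now we need energies, and a convention for them: unless something else is named, an energy here is an electronic energy at B3LYP-D3/TZVP in the gas phase, and a barrier is counted from the reactant as the data set optimised it on its own. The energies are the RGD1 data set's own, at B3LYP-D3/TZVP; the set assigned the saddle point to this reaction with a trained classifier and reports no path followed from it at a DFT level; bond orders and charges are ours, at B3LYP-D3(BJ)/def2-SVP on the data set's geometries. For the forward climb the calculation gives a 47.9 kcal/mol barrier in electronic energy at B3LYP-D3/TZVP in the gas phase (above the reactant as the data set optimised it on its own). Between the two sides it gives a reaction energy of -14.4 kcal/mol in electronic energy at B3LYP-D3/TZVP in the gas phase (between the molecules of the two sides, each as the data set optimised it on its own). For the back reaction it gives a reverse barrier of 62.2 kcal/mol in electronic energy at B3LYP-D3/TZVP in the gas phase (above the product as the data set optimised it on its own).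

We go through the guesses one by one. On the new bond: the blind forecast of 2.10 Å for C6-C1 at the transition state came out 0.04 Å too long, which counts as a hit. On the bond that breaks: the forecast of 1.90 Å for C6-N7 came out 0.33 Å too long. On where the saddle point stands between the two sides: the blind forecast that the transition state would be central does not hold: this is an early transition state. On the height: the blind forecast of 28.0 kcal/mol for the barrier in electronic energy at B3LYP-D3/TZVP in the gas phase (above the reactant as the data set optimised it on its own) came out 19.9 kcal/mol too low.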